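Bonds to account for in `COC(=O)[C:3]1=[C:5](OC(F)(F)F)[C@@H:7]2CC[C@H:8]1[C:9]2=[O:4]>>COC(=O)[C:3]1=[CH:8]CC[CH:7]=[C:5]1OC(F)(F)F.[C-:9]#[O+:4]`: C7-C9 and C8-C9 both break, and no two atoms that start apart end up joined. One neutral molecule goes in, two neutral molecules come out. The reactant is a ketone with its carbonyl carbon C9 double-bonded to O4 and joined to C7 and C8. C7 and C8 each carry one hydrogen, and both are drawn as stereocentres. Apart from the link through C9, they are connected by a chain of two methylene groups and by the pair C5 and C3, which share a double bond, with C7 bonded to C5 and C8 bonded to C3. Substituents next to the reacting carbons: C3 bears a methyl ester group, attached through its carbonyl carbon, and C5 bears a trifluoromethoxy group, attached through oxygen. C9 leaves with O4 as carbon monoxide, and C9-O4 rises to a triple bond. In the other product, C7-C5 and C3-C8 each rise to a double bond and C5-C3 drops to a single bond, which makes a conjugated diene with one hydrogen on each of C7 and C8, neither of them a stereocentre now. The ring of this diene has six carbon atoms.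

A card (a summary in numbers, counted over reactions of one class) of this reaction's class rests on 33 reactions that we have computed ourselves; each is, as drawn, a cheletropic loss of carbon monoxide from a cyclic ketone to a diene; without exception they start from a 7-norbornenone with groups on both carbons of the double bond; their size: 15 to 19 non-hydrogen atoms in all. Energies are electronic energies at ωB97M-V/def2-TZVP//B3LYP-D3(BJ)/def2-SVP in the gas phase; a barrier counts from the minimum at the reactant end of the path. 38.1 kcal/mol is the card's median barrier, and 35.6 kcal/mol to 39.3 kcal/mol holds eight of ten of its barriers. On its own members, one left out at a time, the card's estimate errs by 1.2 kcal/mol on the mean and stays within two kcal/mol for 82% of them. This reaction's own estimate, made without it, is 38.1 kcal/mol. 36.1 kcal/mol is the barrier from this reaction's own calculation. Against the card's middle eight tenths this barrier lies inside the span. Estimate and calculation lie 2.0 kcal/mol apart, the estimate too high; on the mean the card errs by 1.2 kcal/mol, so this miss is the larger. The two breaking bonds go by length on the card: the shorter of each reaction with the shorter ones, the longer with the longer; at the saddle point, for the shorter breaking bond (C8-C9 here) the card's middle eight tenths run from 1.96 Å to 2.10 Å, the card's estimate is 2.05 Å, the calculated length 2.00 Å; for the longer breaking bond (C7-C9 here) the card's middle eight tenths run from 2.11 Å to 2.27 Å, the card's estimate is 2.15 Å, the calculated length 2.25 Å.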